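`C[N:6](C[CH:7](O)[OH:4])[CH:9]=[O:10]`

Notes to self on this one. C7 carries two hydroxyl groups, one of them O4-H4, along with H7 and a methylene group that leads to N6; C9 is a formyl carbon on that same N6, with O10 as its carbonyl oxygen and a hydrogen of its own, and N6 also bears a methyl group. The step as drawn: `C[N:6](C[CH:7](O)[OH:4])[CH:9]=[O:10]>>C[N:6](C[C:7](O)=[O:4])[CH2:9][OH:10]`. In this step, as in every member of its class, a carbon-hydrogen bond forms, a hydrogen-oxygen bond forms, a carbon-hydrogen bond breaks, a hydrogen-oxygen bond breaks, a carbon-oxygen single bond becomes a double bond and a carbon-oxygen double bond becomes a single bond; the members are steps that start from one molecule, all from two public data sets and recomputed here. The class takes in which changing bonds share an atom and leaves out all else in a structure; in size the members go up to 10 non-hydrogen atoms.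

The reactant is a formamide whose nitrogen carries a chain ending in a geminal diol at C7. Two hydrogens change places in this step, each from the diol end to the formyl end. H7 goes from C7 to C9: C7-H7 breaks and C9-H7 forms. H4 goes from O4 to O10: O4-H4 breaks and O10-H4 forms. C7-O4 rises to a double bond, and C9-O10 drops to a single bond. At the saddle point, C7, H7, C9, O10, H4 and O4 form a six-membered ring, and N6 lies outside it. In the product, C7 is the carbon of a carboxylic acid with O4 as its carbonyl oxygen, and C9 bears two hydrogens and the new hydroxyl group O10-H4.

Electronic energies in the gas phase, barriers from the minimum at the reactant end of the path; both levels on geometries from B3LYP-D3(BJ)/def2-SVP. -0.7 kcal/mol: by so much this step's barrier moves from B3LYP/def2-SVP, 52.8 kcal/mol, to B3LYP-D3(BJ)/def2-SVP, 52.1 kcal/mol. The 80 steps of its class computed alike show -0.5 kcal/mol in the median for that change, eight of ten between -1.2 kcal/mol and +0.1 kcal/mol: this step lies inside that span. In the median the class hardly moves, by -0.5 kcal/mol: what matters is the allowance; what carries over to a next step computed alike is the barrier at B3LYP/def2-SVP plus the class's median, with an allowance of 0.7 kcal/mol, as an estimate of the barrier at B3LYP-D3(BJ)/def2-SVP: eight of ten or more of the counted steps lay inside. This step's own barriers, 52.8 kcal/mol at B3LYP/def2-SVP and 52.1 kcal/mol at B3LYP-D3(BJ)/def2-SVP, differ by 0.7 kcal/mol; once the median is added the distance is 0.2 kcal/mol (the sum: 52.3 kcal/mol): within the allowance. This step is itself among the 80 steps counted.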